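Which bonds have to be made and broken, and between which named atoms, in `C[C@H:2]([CH2:3]C#N)[N+:6](C)(C)[O-:7]>>C/[CH:2]=[CH:3]/C#N.C[N:6](C)[OH:7]`?

As drawn, from left to right, this step is a Cope elimination.

H3-O7 forms, H3-C3 breaks, C2-N6 breaks, and C3-C2 rises to a double bond. The reactant `C[C@H:2]([CH2:3]C#N)[N+:6](C)(C)[O-:7]` is an amine oxide. Its nitrogen, N6, carries four substituents: two methyl groups, the carbon C2 and the oxygen O7. N6 bears a formal positive charge and O7 a formal negative charge, and O7 is bonded to N6 alone. C2 is a stereocentre as drawn: it bears a methyl group, one hydrogen, N6 and C3. C3 is a methylene carbon: it bears two hydrogens, one of them H3, and the cyano group, which is joined to it through the cyano carbon. The reacting atoms make up a chain as drawn: H3 on C3, C3 on C2, C2 on N6, N6 on O7. The bond H3-O7 joins the two ends of that chain. The bonds to the methyl groups and those within the cyano group stay as they are.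

Two neutral molecules result. In `C/[CH:2]=[CH:3]/C#N` the new feature is the double bond between C2 and C3: C2 now bears the methyl group and one hydrogen, C3 the cyano group and one hydrogen, the two groups stand trans as drawn, and C2 is a stereocentre no longer. In `C[N:6](C)[OH:7]` O7 now bears the former H3, and N6 keeps its two methyl groups and its bond to O7, with both formal charges gone.

Both barriers count from the reactant at its lowest located minimum, at B3LYP-D3(BJ)/def2-SVP in the gas phase, with geometries and harmonic frequencies of that level; in this class one molecule passes through the saddle point.

Added here is the change in zero-point energy, the energy that a molecule's vibrations keep even at absolute zero.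

A correction of -3.1 kcal/mol leads from 12.3 kcal/mol in electronic energy to 9.2 kcal/mol with zero-point energy.

Over 63 counted reactions of the class: a median of -4.3 kcal/mol, -4.8 kcal/mol to -3.5 kcal/mol for four in five.

Taking 4.3 kcal/mol off the electronic barrier of each of these reactions gave the one with zero-point energy to within 0.8 kcal/mol in at least four cases in five: the margin to keep.

Here: 12.3 kcal/mol less 4.3 kcal/mol leaves 8.0 kcal/mol, against 9.2 kcal/mol computed: 1.2 kcal/mol apart, outside the margin.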